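Two bonds have to break in `COC(=O)[C:11]1=[CH:7][C@H:5]2[C:8](=O)[O:9][C@@H:6]1[C:2](C1CC1)=[CH:4]2>>COC(=O)[c:11]1[cH:7][cH:5][cH:4][c:2](C2CC2)[cH:6]1.O=[C:8]=[O:9]`: C5-C8 and C6-O9. The drawing has no bond that forms. C8 and O9 leave as one molecule, carbon dioxide, and O9-C8 rises to a double bond. Behind them stays the six-membered ring of C11, C7, C5, C4, C2 and C6, with the ester group on C11 and the cyclopropyl group on C2. That ring is drawn with two double bonds in the reactant, C7-C11 and C4-C2, and is a benzene ring in the product.

As drawn, from left to right, this step is a retro-Diels-Alder loss of carbon dioxide from the bicyclic adduct of a 2-pyrone and an alkyne.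

A sceptic asks what has to be known before anyone quotes a barrier for this. How high is the saddle point between the bicyclic reactant and the two products? Counted from where, and in which kind of energy? What happens to the height once vibrations enter? Does the treatment of the low modes matter, or the standard state? And where does the path end?

One convention comes first: what follows is electronic energy at ωB97M-V/def2-TZVP on geometries from B3LYP-D3(BJ)/def2-SVP in the gas phase wherever nothing else is named, with each barrier counted from the reactant at its lowest located minimum. The saddle point carries a 21.0 kcal/mol barrier in electronic energy above the reactant at its lowest located minimum at ωB97M-V/def2-TZVP//B3LYP-D3(BJ)/def2-SVP in the gas phase.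

That figure leaves the vibrations out, and the first correction brings a 19.0 kcal/mol barrier in electronic energy with zero-point energy above the reactant at its lowest located minimum at ωB97M-V/def2-TZVP//B3LYP-D3(BJ)/def2-SVP in the gas phase. Thermal terms are the next thing to ask about. The enthalpy of activation is the difference in enthalpy between the transition state and the reactant. For this step the calculation finds a 19.2 kcal/mol barrier in enthalpy above the reactant at its lowest located minimum at ωB97M-V/def2-TZVP//B3LYP-D3(BJ)/def2-SVP in the gas phase.

What of the free energy? The harmonic treatment yields an 18.6 kcal/mol barrier in free energy (harmonic, 1 atm) above the reactant at its lowest located minimum at ωB97M-V/def2-TZVP//B3LYP-D3(BJ)/def2-SVP in the gas phase. With the other standard state, that treatment has an 18.6 kcal/mol barrier in free energy (harmonic, 1 M) above the reactant at its lowest located minimum at ωB97M-V/def2-TZVP//B3LYP-D3(BJ)/def2-SVP in the gas phase. Are the low modes a concern? Handling them after Grimme brings an 18.7 kcal/mol barrier in free energy (low modes after Grimme, 1 atm) above the reactant at its lowest located minimum at ωB97M-V/def2-TZVP//B3LYP-D3(BJ)/def2-SVP in the gas phase. The standard state comes up once more, and here the computed figure is an 18.7 kcal/mol barrier in free energy (low modes after Grimme, 1 M) above the reactant at its lowest located minimum at ωB97M-V/def2-TZVP//B3LYP-D3(BJ)/def2-SVP in the gas phase.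

Where does the step lead? The smaller basis shows a reaction energy in electronic energy between the minima at the two ends of the path at B3LYP-D3(BJ)/def2-SVP in the gas phase that comes to -50.6 kcal/mol. The step has a reaction energy in electronic energy between the minima at the two ends of the path at ωB97M-V/def2-TZVP//B3LYP-D3(BJ)/def2-SVP in the gas phase that comes to -45.8 kcal/mol.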